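`C[N+:7](=[CH2:6])[N-:1]C(=O)c1ccccc1.C[C:9]#[CH:3]>>C[N:7]1[CH2:6][CH:3]=[C:9](C)[N:1]1C(=O)c1ccccc1`

`C[N+:7](=[CH2:6])[N-:1]C(=O)c1ccccc1.OC[C:9]#[CH:3]>>C[N:7]1[CH2:6][CH:3]=[C:9](CO)[N:1]1C(=O)c1ccccc1`

The pair shown is made of two reactions of a single class: from left to right as drawn, a 1,3-dipolar cycloaddition of an azomethine imine to an alkyne each time.

One change to keep in mind: the group on C9 is a methyl group in the methyl member and a hydroxymethyl group in the hydroxymethyl member. The left-hand side of each reaction has two separate molecules. One is the azomethine imine, in which N7 carries a methyl group, a positive formal charge and a double bond to the methylene carbon C6. N7 is also bonded to N1, which carries a negative formal charge and a benzoyl group. The other molecule is the alkyne, with C3 and C9 joined by a triple bond; C3 carries a hydrogen and C9 carries the varied group.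

The right-hand side of each reaction is one molecule, with a five-membered ring made of N1, N7, C6, C3 and C9. Two bonds are new there, for both members: C6-C3 and N1-C9. As drawn, no bond is lost outright. C6-N7, double on the left-hand side, is single on the right-hand side; C3-C9, triple on the left-hand side, is double on the right-hand side. N1 and N7 carry no formal charge in the ring.

The varied group sits directly on C9 on both sides, so it is on an atom whose bonds change. In the hydroxymethyl member, the group's carbon is bonded to C9 and its oxygen is two bonds from C9.

Either member's reaction energy is a difference between the separate, relaxed molecules of the two sides: right-hand side less left-hand side; a difference of 1.0 kcal/mol or less is too close to call; above that, the lower reaction energy is the more negative or less positive one; the reaction energies compared are electronic ones, from the single level B3LYP-D3(BJ)/def2-SVP; the structures of reactants and products were optimised once, in the gas phase, and both media use them.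

The methyl member's reaction energy in the gas phase amounts to -60.0 kcal/mol, the hydroxymethyl member's to -68.4 kcal/mol: the hydroxymethyl member is lower in reaction energy by 8.4 kcal/mol.

In a conductor-like polarizable continuum model of acetonitrile the methyl member shows a reaction energy of -54.3 kcal/mol, the hydroxymethyl member one of -61.8 kcal/mol: a difference of 7.5 kcal/mol, and the hydroxymethyl member lies lower.

Run the hydroxymethyl member's reaction forwards and the methyl member's backwards, on paper: the energy of that exchange is the hydroxymethyl member's reaction energy less the methyl member's.

The methyl member's reaction energy shifts by +5.7 kcal/mol between the gas phase and the conductor-like model of acetonitrile; the hydroxymethyl member's shifts by +6.6 kcal/mol; with its sign, the difference is -8.4 kcal/mol before and -7.5 kcal/mol after the change, 0.9 kcal/mol apart.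

Within the class (79 counted pairs from 92 reactions), by size, reaction energies shift by 5.1 kcal/mol in the median and differences change by 0.7 kcal/mol; eight in ten differences change by no more than 1.6 kcal/mol; for the 55 pairs that can be ranked in the gas phase, the ranking in the conductor-like model of acetonitrile is the same in 52, reversed in none and too close to call in 3; that count includes this pair.

Looking ahead to the next pair of this class, estimate the difference in the conductor-like model of acetonitrile by the one in the gas phase; eight times out of ten the two lie within 1.6 kcal/mol; of the 55 ranked pairs the ranking survives in 52; for a single reaction energy the median shift is 5.1 kcal/mol, two times the difference's 0.7 kcal/mol or more; the accuracy of the continuum model is not what these counts test.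

Held against that rule, this pair's difference changes by 0.9 kcal/mol, within the rule's 1.6 kcal/mol; in the gas phase as in the conductor-like model of acetonitrile, the lower reaction energy belongs to the hydroxymethyl member.

How often such an estimate holds was counted on some computed cases of the class; for further cases it may hold less often.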